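`[CH2-][C:8]1=[N:2]CC=[N+:3]1C`

One bond has to be given up in this reaction, and it is N3-C8, which breaks. Nothing new is made between atoms that were apart. The reactant is `[CH2-][C:8]1=[N:2]CC=[N+:3]1C`, a ring of five atoms in which C8 is bonded to both nitrogens, N2 and N3, and carries an exocyclic methylene carbon with a formal negative charge. N3 bears a methyl group and the formal positive charge. The product is `C=[C:8]=[N:2]C/C=[N:3]/C`, an open chain with no formal charges: C8 now stands between the methylene carbon and N2, and N3 remains at the other end as part of an imine that keeps its methyl group.

The ring opens, so the reacting atoms at the transition state are those of the five-membered ring itself. The questions are these. How long is N3-C8 where its change sets in, and what does the molecule cost there? Where on the path does the transition state lie? How high is the barrier? Does the change happen in one go? And where do the atoms stand at the end?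

A word on the measures comes in here: bond orders are Wiberg bond orders in the IAO basis. For the energies, energies are given in electronic energy at B3LYP-D3(BJ)/def2-SVP in the gas phase, unless something else is named, and a barrier is counted from the minimum at the reactant end of the path.

Look at the ring bond between the methylated nitrogen and C8 near the start of the stretch. The calculation finds that 4% into the stretch of the path in which the bonds change, the electronic energy at B3LYP-D3(BJ)/def2-SVP in the gas phase stands at 1.4 kcal/mol above the minimum at the reactant end of the path; N3-C8 is 1.57 Å long (bond order 0.81).

The next thing to ask is where the top of the path lies. According to the calculation, the transition state comes at 29% of the stretch of the path in which the bonds change. As for the bond itself, N3-C8 is half changed at 33% of that stretch. As a verdict on its place, judged by how far the bond changes have come, the transition state is central.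

How high is that top? For the ring opening the calculation gives a barrier of 4.0 kcal/mol in electronic energy above the minimum at the reactant end of the path at B3LYP-D3(BJ)/def2-SVP in the gas phase. On the same geometries the second method gives a barrier of 5.7 kcal/mol in electronic energy above the minimum at the reactant end of the path at ωB97M-V/def2-TZVP//B3LYP-D3(BJ)/def2-SVP in the gas phase.

According to the computed bond orders, the breaking bond and its neighbour at C8 toward N2 are involved, though that neighbour is drawn double in both reactant and product. In the drawings, the bond from C8 to the exocyclic methylene carbon rises from single to double. Is there any pause between changes along the way? The calculation finds that along the path the bonds change in one stage.

What remains is the far end of the stretch, where the chain has the connectivity of the product. The distance between the imine nitrogen and the central carbon of the new cumulated unit is the thing to look at, with the energy beside it. The calculation finds that 99% into the stretch of the path in which the bonds change, the electronic energy at B3LYP-D3(BJ)/def2-SVP in the gas phase stands at -6.3 kcal/mol above the minimum at the reactant end of the path; N3-C8 is 2.44 Å long (bond order 0.06).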